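The forecaster's first thought on seeing the structures went to the ring of one molecule and the triple bond of the other. The step as drawn is `C[c:9]1c(=O)o[cH:3][cH:2][cH:7]1.CO[C:4]#[CH:6]>>CO[C:4]1=[CH:6][C@@:9]2(C)C(=O)O[C@@H:3]1[CH:2]=[CH:7]2`. The step drawn here, read from left to right, is a Diels-Alder reaction of a 2-pyrone with an alkyne. Partner A is `C[c:9]1[cH:7][cH:2][cH:3]oc1=O`, which bears C2, C3, C7 and C9, and partner B is `[CH:6]#[C:4]OC`, which bears C4 and C6.

Which atoms meet? C9 carries the methyl group and is bonded to the carbonyl carbon of the ring. C3 is bonded to the ring oxygen. On the alkyne, C4 carries the methoxy group and C6 carries a hydrogen. Two bonds form, C9-C6 and C3-C4, and none breaks. The product has a double bond at C7-C2 and another at C6-C4.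

How long should the two new bonds be at the transition state? The forecaster reasoned that the methoxy group on C4 would push electron density onto C6 and make it the nucleophilic end of the alkyne. The forecaster judged that the pyrone would be an electron-poor diene with C9 and C3 as its electrophilic sites, but was mistaken about C9: the electrophilic end of this diene is C3. On the forecaster's premise, C9-C6 should be the more advanced bond, and C3-C4 should lag and stay considerably longer. The methyl group on C9 should keep C9-C6 from becoming too short, but the forecaster concluded that the supposed electronic match would outweigh it.

How high should the barrier be? The forecaster argued that the triple bond would have to bend and that the pyrone would have to give up part of its delocalization. The ester group was thought to make the ring costly to distort. The pairing of the methoxy group with the electron-poor ring should lower the barrier appreciably, and the forecaster weighed these factors against one another to reach a figure.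

Where on the path should the transition state stand? The forecaster reasoned that C9-C6 would be the more engaged of the new bonds and that C3-C4 would stay loose. The forecaster pictured the transition state in the middle of the path, neither early nor late.

Now the energies. Unless something else is named, an energy here is an electronic energy at ωB97M-V/def2-TZVP on geometries from B3LYP-D3(BJ)/def2-SVP in the gas phase, and a barrier is counted from the complex of the two partners. The calculation gives a 17.9 kcal/mol barrier in electronic energy above the separated molecules at B3LYP-D3(BJ)/def2-SVP in the gas phase. The barrier that answers the question is a 27.4 kcal/mol barrier in electronic energy above the complex of the two partners at ωB97M-V/def2-TZVP//B3LYP-D3(BJ)/def2-SVP in the gas phase. The blind forecast of 24.0 kcal/mol for the barrier in electronic energy above the complex of the two partners at ωB97M-V/def2-TZVP//B3LYP-D3(BJ)/def2-SVP in the gas phase lies 3.4 kcal/mol under the calculated value.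

What does the climb ask of each molecule? The electronic distortion energy of partner A at B3LYP-D3(BJ)/def2-SVP in the gas phase, 18.3 kcal/mol, is larger than that of partner B, 14.0 kcal/mol. Against that stands an electronic interaction energy of -14.5 kcal/mol between the two distorted partners at the transition state at B3LYP-D3(BJ)/def2-SVP in the gas phase.

How do the frontier orbitals line up? The computed orbitals include the HOMO of partner A at -6.5 eV at B3LYP-D3(BJ)/def2-SVP and the LUMO of partner A at -1.7 eV at B3LYP-D3(BJ)/def2-SVP. Beside them stand the HOMO of partner B at -6.6 eV at B3LYP-D3(BJ)/def2-SVP and the LUMO of partner B at 1.3 eV at B3LYP-D3(BJ)/def2-SVP. The gap from the HOMO of partner A to the LUMO of partner B at B3LYP-D3(BJ)/def2-SVP, 7.8 eV, is larger than the gap from the HOMO of partner B to the LUMO of partner A at B3LYP-D3(BJ)/def2-SVP, 4.9 eV.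

And the far end of the path? The whole step comes to a reaction energy of -42.3 kcal/mol in electronic energy between the minima at the two ends of the path at ωB97M-V/def2-TZVP//B3LYP-D3(BJ)/def2-SVP in the gas phase.

What of the bond joining the methyl-bearing carbon to the alkyne? The closed ring has C9-C6 measuring 1.54 Å at the product end of the path. The optimised saddle point has C9-C6 measuring 2.36 Å at the transition state. The forecast of 2.15 Å for C9-C6 is 0.21 Å shorter than the calculated value.

What of the bond joining the two oxygen-bearing carbons? The closed ring has C3-C4 measuring 1.52 Å at the product end of the path. At the top of the climb the structure shows C3-C4 measuring 2.14 Å at the transition state. The forecast of 2.45 Å for C3-C4 is 0.31 Å longer than the calculated value.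

How far has the bonding changed at the saddle point? The charges are IAO charges and the bond orders are of Wiberg's kind, in the IAO basis, at B3LYP-D3(BJ)/def2-SVP. The ring of partner A shows a bond order of 1.44 for C7-C2 at the transition state, a bond order of 1.40 for C9-C7 and a bond order of 1.38 for C2-C3. Partner B shows a bond order of 2.36 for C6-C4. The new bonds appear with a bond order of 0.27 for C9-C6 and a bond order of 0.34 for C3-C4. C9-C6 stands at 28% of its change in bond order, and C3-C4 stands at 35% of its change in bond order. The forecast that C9-C6 would be the more advanced bond does not hold: C3-C4 is both shorter and further along. The two forming bonds have made 31% of their change in bond order on average. The path runs in one stage, with a synchronicity of 0.88 at the transition state. The blind forecast that the transition state would be central does not hold: this is an early transition state.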